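Drawn as `CCC/[C:3](C)=[S+:7]/[O-:8]`, the sulfine has a propyl and a methyl group on C3, which is doubly bonded to S7; S7 is formally positive and carries O8, which is formally negative. In the alkene `COC(=O)[CH:9]=[CH2:6]`, C9 bears the methoxycarbonyl group and C6 is a bare methylene end. The reaction as drawn is `CCC/[C:3](C)=[S+:7]/[O-:8].COC(=O)[CH:9]=[CH2:6]>>CCC[C@:3]1(C)[S:7][O:8][C@H:9](C(=O)OC)[CH2:6]1`.

As drawn, from left to right, this step is a 1,3-dipolar cycloaddition of a sulfine (a thiocarbonyl oxide) to an alkene.

Two bonds form, C3-C6 and O8-C9, while C3-S7 and C6-C9 each drop to a single bond. The product is a five-membered ring of C3, C6, C9, O8 and S7, with the methoxycarbonyl group on C9 and both alkyl groups on C3. The transition state treated here is endo, with the ester carbonyl group s-cis to the C6-C9 double bond.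

The forecaster reasoned that the sulfur-oxygen unit of a sulfine was polarised in a sense of no help to fast cycloaddition. Forming a quaternary centre at C3 should also cost energy as the ring closes. For the overall step, the forecaster reasoned that two new sigma bonds would replace a carbon-carbon pi bond and a weak carbon-sulfur pi bond. It also expected the charge separation of the sulfine to be quenched. It expected a downhill step, tempered by a ring holding a weak sulfur-oxygen single bond and by lost conjugation in the alkene.

The word barrier covers several numbers for one saddle point, and they differ in the kind of energy quoted. What follows is electronic energy at ωB97M-V/def2-TZVP on geometries from B3LYP-D3(BJ)/def2-SVP in the gas phase wherever nothing else is named, with each barrier counted from the separated molecules. The step has a barrier of 19.1 kcal/mol in electronic energy above the separated molecules at ωB97M-V/def2-TZVP//B3LYP-D3(BJ)/def2-SVP in the gas phase. The blind forecast of 15.0 kcal/mol for the barrier in electronic energy above the separated molecules at ωB97M-V/def2-TZVP//B3LYP-D3(BJ)/def2-SVP in the gas phase lies 4.1 kcal/mol under the calculated value.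

Zero-point energy is the next term, and with it the step has a barrier of 20.5 kcal/mol in electronic energy with zero-point energy above the separated molecules at ωB97M-V/def2-TZVP//B3LYP-D3(BJ)/def2-SVP in the gas phase. Going from electronic energy to electronic energy with zero-point energy at B3LYP-D3(BJ)/def2-SVP in the gas phase raises the barrier, counted from the separated molecules, by 1.4 kcal/mol. Enthalpy comes next, with a barrier of 19.8 kcal/mol in enthalpy above the separated molecules at ωB97M-V/def2-TZVP//B3LYP-D3(BJ)/def2-SVP in the gas phase. Going from electronic energy to enthalpy at B3LYP-D3(BJ)/def2-SVP in the gas phase moves the barrier, counted from the separated molecules, by 0.7 kcal/mol, which counts as about the same.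

The free energy of activation is the difference in free energy between the saddle point and its starting point, the quantity on which a rate constant depends. The calculation arrives at a barrier of 34.4 kcal/mol in free energy (harmonic, 1 atm) above the separated molecules at ωB97M-V/def2-TZVP//B3LYP-D3(BJ)/def2-SVP in the gas phase. Going from electronic energy to free energy (harmonic, 1 atm) at B3LYP-D3(BJ)/def2-SVP in the gas phase raises the barrier, counted from the separated molecules, by 15.3 kcal/mol. The treatment of low modes is the next setting, and it leads to a barrier of 34.9 kcal/mol in free energy (low modes after Grimme, 1 atm) above the separated molecules at ωB97M-V/def2-TZVP//B3LYP-D3(BJ)/def2-SVP in the gas phase. The standard state is the last setting. The harmonic treatment then has a barrier of 32.5 kcal/mol in free energy (harmonic, 1 M) above the separated molecules at ωB97M-V/def2-TZVP//B3LYP-D3(BJ)/def2-SVP in the gas phase. The treatment of low modes then has a barrier of 33.0 kcal/mol in free energy (low modes after Grimme, 1 M) above the separated molecules at ωB97M-V/def2-TZVP//B3LYP-D3(BJ)/def2-SVP in the gas phase.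

What remains is where the step leads. The step carries a -26.3 kcal/mol reaction energy in electronic energy between the minima at the two ends of the path at B3LYP-D3(BJ)/def2-SVP in the gas phase. The calculation also assigns it a -23.7 kcal/mol reaction energy in electronic energy between the minima at the two ends of the path at ωB97M-V/def2-TZVP//B3LYP-D3(BJ)/def2-SVP in the gas phase. The last figure is a -28.7 kcal/mol reaction energy in electronic energy between the separate, relaxed molecules of the two sides at ωB97M-V/def2-TZVP//B3LYP-D3(BJ)/def2-SVP in the gas phase. The blind forecast of -30.0 kcal/mol for the reaction energy in electronic energy between the separate, relaxed molecules of the two sides at ωB97M-V/def2-TZVP//B3LYP-D3(BJ)/def2-SVP in the gas phase lies 1.3 kcal/mol under the calculated value and counts as a hit.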